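Read the two reactants as drawn, `C[CH:1]1[CH2:6][C:9]1(C)CN` and `[OH2:5]`. The first is a three-membered carbon ring. C1 carries a methyl group and one hydrogen. C6 is a plain methylene. C9 is quaternary and bears a methyl group and an aminomethyl group. The second reactant is water, with H5 on O5.

The products are `C[CH2:1][OH:5]` and `C[C:9](CN)=[CH2:6]`. C1 stands in the alcohol with its methyl group, so C9-C1 breaks and C6-C1 breaks. On the water side O5-H5 breaks. At C1, the bond C1-H5 forms and the bond C1-O5 forms. The two ring carbons left over stay bonded, and C9-C6 rises to a double bond in the product alkene.

What would one expect of the saddle point from the drawings alone? The forecaster reasoned that a saturated ring carbon has nothing to take up the oxygen lone pair, so that both ring bonds at C1 should be stretched before water can engage. On those grounds it expected a very costly transition state. The forecaster pictured oxygen attaching to C1 as the ring opens, and it thought that the hydrogen would then shift from O5 to C1 in a tight three-membered arrangement. The forecaster assumed that the energy maximum would coincide with that hydrogen shift. The carbon-oxygen bond should then be fairly well formed, while the forecaster thought the oxygen-hydrogen bond would be only partly stretched. It concluded that C1-O5 would be the further along of the two.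

The saddle point and the energies are the RGD1 data set's: electronic energies at B3LYP-D3/TZVP in the gas phase, each side as the set optimised it, each molecule on its own. The set assigned the saddle point to this reaction with a trained classifier and reports no path followed from it at a DFT level. Bond orders (Wiberg, IAO basis) and IAO charges are ours, at B3LYP-D3(BJ)/def2-SVP on the set's geometries.

The optimised saddle point has C1-H5 at 1.15 Å and C1-O5 at 2.27 Å and O5-H5 at 1.45 Å and C9-C1 at 2.15 Å and C6-C1 at 2.43 Å at the transition state. Concerning the contact between carbon and oxygen, the forecast of 1.60 Å for C1-O5 is 0.67 Å shorter than the calculated value. The forecast of 1.20 Å for O5-H5 is 0.25 Å shorter than the calculated value.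

How far has each bond come? On the water side, O5-H5 has made 78% of its change in bond order, and C1-H5 has made 75% of its change in bond order. For the oxygen end, C1-O5 has made 43% of its change in bond order. As to these two bonds at oxygen, the forecast that C1-O5 would be further along than O5-H5 at the transition state does not hold: at the transition state, O5-H5 is further along than C1-O5; by the shares of their change, 78% for O5-H5 and 43% for C1-O5.

The ring bonds at C1 come next: C9-C1 has made 69% of its change in bond order, and C6-C1 has made 81% of its change in bond order. The bond between the remaining ring carbons shows a C9-C6 bond order of 1.58. Over all the bonds, the several forming and breaking bonds have made 69% of their change in bond order on average, and the saddle point is late.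

How high is the climb? The calculation finds a barrier of 79.7 kcal/mol above the separate reactants. On that height, the blind forecast of 98.0 kcal/mol for the barrier lies 18.3 kcal/mol over the calculated value. The two sides compare with a reaction energy of 0.3 kcal/mol. The way back has a 79.4 kcal/mol reverse barrier above the separate products.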